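`[H]/N=[C:7](/[N:2]=[CH:9]\C)[N:6](C)N`

Student: How far does the barrier of this amino-group shift depend on the level at which it is evaluated?

Tutor: Begin with the ring of four atoms that the reacting centres N6, C7, N2 and C9 form at the saddle point. In the reactant `[H]/N=[C:7](/[N:2]=[CH:9]\C)[N:6](C)N`, N6 is the nitrogen that carries a methyl group and an amino group, and it is bonded to C7. C7 is joined by a single bond to N2, and N2 is joined by a double bond to C9, which carries a methyl group. In the product `C[CH:9]([N:2]=[C:7]=N)[N:6](C)N`, N6 sits on C9. So N6-C9 forms and N6-C7 breaks. As drawn, C9-N2 drops to a single bond and C7-N2 rises to a double bond.

The saddle point and the minima on both sides were optimised at B3LYP-D3(BJ)/def2-SVP; every other level is a single point on those structures. What is open, then? How high is the barrier, and what does each other level do to it?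

A convention is needed here: energies are given in electronic energy at B3LYP-D3(BJ)/def2-SVP in the gas phase, unless something else is named, and a barrier is counted from the minimum at the reactant end of the path.

Take the dispersion term as the opening item, which separates the geometry's own level from its plain counterpart: at B3LYP-D3(BJ)/def2-SVP, in electronic energy, the D3(BJ) dispersion term lowers the barrier, counted from the minimum at the reactant end of the path, by 1.5 kcal/mol. Next comes the change of both functional and basis set, and here set against B3LYP-D3(BJ)/def2-SVP, M06-2X/def2-TZVP//B3LYP-D3(BJ)/def2-SVP moves the barrier, counted from the minimum at the reactant end of the path, by 0.1 kcal/mol, which counts as about the same, both in electronic energy in the gas phase. For the remaining level, set against B3LYP-D3(BJ)/def2-SVP, ωB97M-V/def2-TZVP//B3LYP-D3(BJ)/def2-SVP lowers the barrier, counted from the minimum at the reactant end of the path, by 1.2 kcal/mol, both in electronic energy in the gas phase.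

Now the barriers themselves, in the same sequence of levels: keeping the structures of the saddle point and of the minima on both sides as B3LYP-D3(BJ)/def2-SVP gave them, the barrier in electronic energy above the minimum at the reactant end of the path in the gas phase is 48.4 kcal/mol at B3LYP-D3(BJ)/def2-SVP, 49.8 kcal/mol at B3LYP/def2-SVP, 48.5 kcal/mol at M06-2X/def2-TZVP and 47.1 kcal/mol at ωB97M-V/def2-TZVP.

What about the energy between the two minima? For the geometry's own level the calculation finds a 4.6 kcal/mol reaction energy in electronic energy between the minima at the two ends of the path at B3LYP-D3(BJ)/def2-SVP in the gas phase. With the dispersion term left out there is a 5.1 kcal/mol reaction energy in electronic energy between the minima at the two ends of the path at B3LYP/def2-SVP//B3LYP-D3(BJ)/def2-SVP in the gas phase. The third level yields a 2.4 kcal/mol reaction energy in electronic energy between the minima at the two ends of the path at M06-2X/def2-TZVP//B3LYP-D3(BJ)/def2-SVP in the gas phase. The fourth level comes out with a 4.0 kcal/mol reaction energy in electronic energy between the minima at the two ends of the path at ωB97M-V/def2-TZVP//B3LYP-D3(BJ)/def2-SVP in the gas phase.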